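`C[N+:1](C)([O-:3])[CH2:9]/[CH:7]=[CH:4]/c1ccoc1>>C[N:1](C)[O:3][C@H:4](c1ccoc1)[CH:7]=[CH2:9]`

`C[N+:1](C)([O-:3])[CH2:9]/[CH:7]=[CH:4]/C1CC1>>C[N:1](C)[O:3][C@@H:4](C1CC1)[CH:7]=[CH2:9]`

One class holds both reactions shown: taken from left to right as drawn, either one is a [2,3]-Meisenheimer rearrangement of an allylic amine oxide.

The single change between the two reactions is one group: a 3-furyl ring in the 3-furyl member, a cyclopropyl ring in the cyclopropyl member. The 3-furyl group is a five-membered ring with one oxygen atom, attached through a ring carbon; the cyclopropyl group is a three-membered ring of carbon atoms. On the left-hand side of each reaction stands an amine oxide: N1 carries two methyl groups, O3 and C9, with a formal positive charge on N1 and a formal negative charge on O3. C9 is a methylene carbon bonded to C7, and C7 and C4 are joined by a double bond. On the right-hand side stands an uncharged molecule: N1 bears O3 and the two methyl groups, and C4, a saturated carbon with one hydrogen, carries a vinyl group made up of C7 and C9. In both reactions the new bond C4-O3 forms and C9-N1 breaks. C7-C9 rises to a double bond, and C4-C7 drops to a single bond. The changed group sits on C4 on each side, directly on an atom whose bonds change: on the left a doubly bonded carbon, on the right the carbon that holds O3.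

Reaction energies are ranked with their signs, the more negative being the lower, and not ranked at 1.0 kcal/mol or less apart; the same structures, optimised at B3LYP-D3(BJ)/def2-SVP, are used for both kinds of energy, and the harmonic frequencies come from that level; neither the level nor the medium changes: each number is a reaction energy at B3LYP-D3(BJ)/def2-SVP in the gas phase; for both members the reaction energy is taken between the reactant and the product, each at its lowest located minimum, right-hand side less left-hand side; each free energy is that of ideal gases at 1 atm and 298.15 K. The 3-furyl member's reaction energy in electronic energy amounts to -10.3 kcal/mol, the cyclopropyl member's to -14.2 kcal/mol; the difference comes to 3.9 kcal/mol, and the lower value belongs to the cyclopropyl member. The reaction energies in free energy are -12.3 kcal/mol (the 3-furyl member) and -15.9 kcal/mol (the cyclopropyl member); the two differ by 3.6 kcal/mol, with the cyclopropyl member the lower. Subtracting the 3-furyl member's reaction energy from the cyclopropyl member's gives the energy of a formal exchange: the cyclopropyl member's reaction forwards, the 3-furyl member's backwards. The step from electronic energy to free energy changes the reaction energy of the 3-furyl member by -2.0 kcal/mol and that of the cyclopropyl member by -1.7 kcal/mol: the difference goes from -3.9 kcal/mol to -3.6 kcal/mol, a change of 0.3 kcal/mol. In this class, where 128 pairs of 81 reactions are counted, this change of the kind of energy shifts a reaction energy by 1.8 kcal/mol and the difference within a pair by 0.4 kcal/mol, median sizes; in eight pairs out of ten the difference changes by at most 0.8 kcal/mol; ranking is possible in electronic energy for 81 pairs: in free energy the ranking comes out the same in 70, opposite in none, too close to call in 11; this pair is one of the pairs counted for the class. Given a further pair from this class, the difference in free energy can be put equal to the one in electronic energy, a rule that is off by 0.8 kcal/mol or less eight times out of ten; in 70 of the 81 ranked pairs the lower member stays the same; a difference changes by 0.4 kcal/mol in the median, a reaction energy on its own shifts by 1.8 kcal/mol: at least twice as much; whether the harmonic treatment is right in itself, these counts do not say. Held against that rule, this pair's difference changes by 0.3 kcal/mol, within the rule's 0.8 kcal/mol; the ranking is the same both times: the cyclopropyl member lies lower in electronic energy and in free energy.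

How often such an estimate holds was counted on some computed cases of the class; for further cases it may hold less often.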